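Bonds to make and break in `[H]/[N:5]=[CH:4]/[C:6](=[O:8])[NH:1]C>>C[NH:1][NH:5][CH:4]=[C:6]=[O:8]`: N1-N5 forms, N1-C6 breaks. A class here gathers steps in which the same bonds change; in this step a nitrogen-nitrogen bond forms, a carbon-nitrogen bond breaks, a carbon-carbon single bond becomes a double bond and a carbon-nitrogen double bond becomes a single bond; its fellow members are steps that start from one molecule, from a public data set, recomputed here. The class takes in which changing bonds share an atom and leaves out all else in a structure; in size the members go up to 9 non-hydrogen atoms.

The reactant is one open-chain molecule, the methylamine amide of a small imine. N1 is the amide nitrogen: it bears the methyl group and one hydrogen, and it is bonded to the carbonyl carbon C6, which carries O8 through a double bond. The other substituent on C6 is C4. C4 bears one hydrogen and is double-bonded to N5, the imine nitrogen, which has a hydrogen of its own. The two nitrogens stand on neighbouring carbons, N1 on C6 and N5 on C4, with no bond between them in the reactant. The step has a single reactant molecule and a single product molecule, with no partner coming in. At the saddle point the reacting atoms N1, C6, C4 and N5 make up a four-membered ring, and O8 lies outside it. C6-C4 rises to a double bond, and C4-N5 drops to a single bond. New in the product are a hydrazine unit, N1 bonded to N5, and a ketene end, with C6 double-bonded to both C4 and O8.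

Measured from the minimum at the reactant end of the path, the two barriers share one level, B3LYP-D3(BJ)/def2-SVP in the gas phase, which also gave geometries and harmonic frequencies; in this class one molecule passes through the saddle point. The zero-point energy is the vibrational energy left at absolute zero; the saddle point's share less the starting point's is added to the electronic barrier. For this step the calculation gives 91.7 kcal/mol in electronic energy and 89.3 kcal/mol with zero-point energy: its correction is -2.4 kcal/mol. 56 of this class's steps give a median correction of -2.1 kcal/mol; their middle four fifths span -2.8 kcal/mol to -1.5 kcal/mol; the step told here lies inside that range. To estimate a further step of this class, take 2.1 kcal/mol off its electronic barrier and expect to be within 0.7 kcal/mol, as for at least four in five counted steps. What the median correction gives here, 89.6 kcal/mol, misses the computed 89.3 kcal/mol by 0.3 kcal/mol: inside the margin.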